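How do I read this reaction from its structures, and how high is its barrier?

Start with the groups around the reacting atoms in `C[C@@H](c1ccc(Cl)cc1)[CH:6]=[O+:3][BH-:7](C)C>>C[C@@H](c1ccc(Cl)cc1)[CH2:6][O:3][B:7](C)C`. B7 carries two methyl groups and the hydrogen H7, and its fourth bond goes to O3. As drawn, B7 has a formal negative charge and O3 a formal positive charge. O3 is joined to C6 by a double bond. C6 carries one hydrogen of its own and one carbon neighbour. That neighbour is a stereocentre with a hydrogen, a methyl group and a chlorophenyl ring, the chlorine para to the point of attachment.

As drawn, from left to right, this step is a hydride shift from boron to carbon in the Lewis adduct of a borane and a carbonyl compound.

Now let us go through the changes one bond at a time. Look at H7, the atom that changes partners. The B7-H7 bond breaks. The H7-C6 bond forms, in the same step. The C6-O3 bond drops to a single bond. The drawn structures join B7 to O3 by a single bond on both sides of the arrow, so the line between those two atoms looks the same in both drawings. One bond forms and one breaks, and both of them involve H7.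

The stereocentre next to C6 takes no part in these changes. None of its bonds is on the list, and its drawn configuration is the same on both sides. The same is true of the methyl groups on boron and of the chlorophenyl ring.

What is new in the product is the H7-C6 bond. C6 now carries two hydrogens, B7 has three bonds, to two methyl groups and O3, and the drawing shows no formal charges.

Counted from the reactant at its lowest located minimum; in this class one molecule passes through the saddle point; all at B3LYP-D3(BJ)/def2-SVP in the gas phase, the geometries and harmonic frequencies too.

Zero-point energy is what a molecule's vibrations keep at absolute zero; a barrier takes in its change from starting point to saddle point.

This reaction's barrier: 12.4 kcal/mol in electronic energy, 11.6 kcal/mol with zero-point energy; the correction is -0.8 kcal/mol.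

177 reactions counted for the class: a median correction of -0.9 kcal/mol, four in five between -1.2 kcal/mol and -0.7 kcal/mol.

Among these reactions a correction of -0.9 kcal/mol brought the electronic barrier to the one with zero-point energy, within a margin of 0.3 kcal/mol, in at least four cases in five.

What the median correction gives here, 11.5 kcal/mol, misses the computed 11.6 kcal/mol by 0.1 kcal/mol: inside the margin.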